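The ethyl member: `CC[C:1]1=[CH:8][CH:4]=[CH:5][C@H:6]1[B:9](OC)OC>>CC[C:1]1=[CH:6][C@H:5]([B:9](OC)OC)[CH:4]=[CH:8]1`

The 4-pyridyl member: `CO[B:9](OC)[C@H:6]1[CH:5]=[CH:4][CH:8]=[C:1]1c1ccncc1>>CO[B:9](OC)[C@@H:5]1[CH:6]=[C:1](c2ccncc2)[CH:8]=[CH:4]1`

The pair shown is made of two reactions of a single class: from left to right as drawn, a [1,5]-sigmatropic shift of a boryl group around a cyclopentadiene ring each time.

The ethyl member and the 4-pyridyl member are built on the same ring of five carbon atoms, C1, C8, C4, C5 and C6, and in both the boron atom B9 carries two methoxy groups. On the left-hand side of each reaction, B9 is attached to C6, the saturated ring carbon, and the molecule is a cyclopentadiene with that carbon bearing boron and one hydrogen. On the right-hand side of each reaction, B9 is attached to C5, and C5 is the saturated ring carbon. Each right-hand side holds the same atoms as its left-hand side, joined differently.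

The bond changes are the same for both members. B9-C5 is the new bond on the right-hand side, and B9-C6 is lost. Around the ring, C6-C1 rises to a double bond, and so does C4-C8. C5-C4 drops to a single bond, and so does C8-C1.

The one group that is changed stands on C1: a two-carbon ethyl chain in the ethyl member, and in the 4-pyridyl member a pyridine ring joined through the carbon opposite its nitrogen. C1 is an end of both C6-C1 and C8-C1, so the group stands on an atom whose ring bonds change. On the left-hand side, C1 is bonded directly to C6, the carbon that holds boron. On the right-hand side, C6 lies between C1 and C5, the carbon that holds boron.

Which member has the lower, that is the more negative, reaction energy is said only for differences above 1.0 kcal/mol; the four numbers rest on the structures optimised in the gas phase; both reaction energies are defined alike: the difference between the reactant and the product, each at its lowest located minimum, with the left-hand side subtracted; the level B3LYP-D3(BJ)/def2-SVP and electronic energy are common to the four reaction energies.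

The reaction energies in the gas phase are 1.0 kcal/mol (the ethyl member) and 3.6 kcal/mol (the 4-pyridyl member); the difference comes to 2.6 kcal/mol, and the lower value belongs to the ethyl member.

In a conductor-like polarizable continuum model of acetonitrile, 1.0 kcal/mol is computed as the reaction energy of the ethyl member, 3.3 kcal/mol as that of the 4-pyridyl member, so that the ethyl member lies 2.3 kcal/mol lower.

The 4-pyridyl member's reaction energy less the ethyl member's equals the energy of an exchange on paper, in which the 4-pyridyl member's reaction runs forwards and the ethyl member's backwards.

Putting the conductor-like model of acetonitrile in place of the gas phase shifts the ethyl member's reaction energy by 0.0 kcal/mol and the 4-pyridyl member's by -0.3 kcal/mol; the difference reads +2.6 kcal/mol in the gas phase and +2.3 kcal/mol in the conductor-like model of acetonitrile and so changes by 0.3 kcal/mol.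

For 65 pairs from 50 reactions of the class, signs aside, the median is 0.2 kcal/mol for a reaction energy's shift and 0.3 kcal/mol for a difference's change, and 0.9 kcal/mol bounds the change in eight pairs out of ten; of 47 pairs with a lower member in the gas phase, that member is still the lower in the conductor-like model of acetonitrile in 46, the other one in none, and the call is too close in 1; that count includes this pair.

On a further pair from this class, the difference in the gas phase serves as the estimate in the conductor-like model of acetonitrile, to within 0.9 kcal/mol eight times out of ten; the ranking is kept in 46 of 47 ranked pairs; for a single reaction energy the median shift, 0.2 kcal/mol, is not above the 0.3 kcal/mol by which a difference changes; the 0.9 kcal/mol reflects how the differences scatter, not how accurate the continuum model is.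

In this pair the difference changes by 0.3 kcal/mol, within the rule's 0.9 kcal/mol; the ethyl member stays the lower member, in the gas phase and in the conductor-like model of acetonitrile.

How often such an estimate holds was counted on some computed cases of the class; for further cases it may hold less often.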